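Notes to self on this one: `C1CC([C:8](/[CH:3]=[CH:2]\[CH:11]=[CH:10]/[CH:1]=[CH2:7])=[CH2:5])C1>>C1CC(/[C:8]2=[CH:3]/[CH:2]=[CH:11]\[CH:10]=[CH:1]/[CH2:7][CH2:5]2)C1`. One bond has to be made, C7-C5, and it joins the two ends of the chain. No bond breaks outright. The rest is a reshuffling of the double bonds. C8-C5 drops to a single bond, and so do C7-C1, C10-C11 and C2-C3. C1-C10 rises to a double bond, as do C11-C2 and C3-C8. The product is an eight-membered ring with three double bonds, and the four-membered ring on C8 looks the same on both sides of the arrow. As drawn, from left to right, this step is an 8 pi electrocyclic ring closure of an octatetraene. The barrier is counted from the lowest conformer of the tetraene; the reactant end of the computed path is a coiled form of the chain that lies above that conformer, so a height counted from that end is smaller and is not the barrier of the reaction.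

The saddle point and the minima on both sides were optimised at B3LYP-D3(BJ)/def2-SVP, and every other level here is a single point on those geometries. Open questions: how high is the barrier to closing C7-C5, how far does that number differ from level to level, and what reaction energy comes with each level? The level is B3LYP-D3(BJ)/def2-SVP in the gas phase, the energies are given in electronic energy and a barrier is counted from the reactant at its lowest located minimum, unless something else is named. Closing C7-C5 faces a barrier of 9.8 kcal/mol above the reactant at its lowest located minimum, in electronic energy at B3LYP-D3(BJ)/def2-SVP in the gas phase. The first single point on those geometries gives a barrier of 13.6 kcal/mol above the reactant at its lowest located minimum, in electronic energy at B3LYP/def2-SVP//B3LYP-D3(BJ)/def2-SVP in the gas phase. The second single point gives a barrier of 13.6 kcal/mol above the reactant at its lowest located minimum, in electronic energy at ωB97X-D/6-311+G(d,p)//B3LYP-D3(BJ)/def2-SVP in the gas phase.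

Now the product side, in the same order. The eight-membered ring comes in with a -15.5 kcal/mol reaction energy between the reactant and the product, each at its lowest located minimum, in electronic energy at B3LYP-D3(BJ)/def2-SVP in the gas phase. The first single point has a -12.1 kcal/mol reaction energy between the reactant and the product, each at its lowest located minimum, in electronic energy at B3LYP/def2-SVP//B3LYP-D3(BJ)/def2-SVP in the gas phase. The second has a -17.7 kcal/mol reaction energy between the reactant and the product, each at its lowest located minimum, in electronic energy at ωB97X-D/6-311+G(d,p)//B3LYP-D3(BJ)/def2-SVP in the gas phase.

Back to the barrier for the shifts, taken against the geometry's own level. The dispersion term comes up first: at B3LYP-D3(BJ)/def2-SVP, in electronic energy, the D3(BJ) dispersion term lowers the barrier, counted from the reactant at its lowest located minimum, by 3.8 kcal/mol. Then the second single point: in electronic energy in the gas phase, the change from B3LYP-D3(BJ)/def2-SVP to ωB97X-D/6-311+G(d,p)//B3LYP-D3(BJ)/def2-SVP raises the barrier, counted from the reactant at its lowest located minimum, by 3.8 kcal/mol.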